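`C=CC(=O)N1C[C@@H]2CCOc3c4c(ncnc4[c:3]([F:6])[c:10](-[c:1]4[c:2]([OH:5])ccc[c:7]4[F:9])[c:8]3[Cl:4])N2C[C@H]1C`

The molecule is built on a benzene ring fused to a pyrimidine ring, and a single bond from C10 of the benzene ring to C1 of a phenol ring joins the fused unit to the phenol. An oxygen on the carbon next to C8 and a nitrogen on the pyrimidine carbon are tied together through a saturated bridge and a piperazine carbon, closing a further ring. The piperazine carries a methyl group and, on its other nitrogen, a propenoyl amide.

`C=CC(=O)N1C[C@@H]2CCOc3c4c(ncnc4[c:3]([F:6])[c:10](-[c:1]4[c:2]([OH:5])ccc[c:7]4[F:9])[c:8]3[Cl:4])N2C[C@H]1C`

The part that moves is the bond C10-C1, and the phenol ring turns about it relative to the fused unit. The motion is a biaryl-type turn through the plane. Next to the axis, C2 bears a hydroxy group, C7 bears a fluorine, C8 bears a chlorine and C3 bears a fluorine. Going through the plane brings C8 past C7 and C3 past C2. OrbMol v2, a neural network potential, gave the numbers.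

The forecast began from the occupied flanks of the axis and reasoned that the rings would sit almost perpendicular at the start, with the unequal neighbours and a leaning hydroxyl hydrogen tilting them a little away from a right angle. It judged that conjugation across the bond could not compete with the relief of those contacts. Through the plane, it took the chlorine passing the fluorine of the phenol ring as the dominant cost, the chlorine being buttressed by the adjacent ring oxygen and unable to bend away. It rated the fluorine passing the hydroxyl oxygen as the lesser contact, repulsive yet softened if the hydroxyl turned its hydrogen toward the fluorine. It then reasoned that wider angles at C10 and C1, a stretched central bond and bowed rings would keep the barrier well below a rigid estimate. Adding a large charge for the chlorine pass to a lesser one for the oxygen pass gave its figure.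

The calculation followed the turn from the start through the saddle point to the end, with the phenol ring carried across the plane of the fused unit. The geometry comes first, then the energy. At the saddle point the twist about C10-C1 comes to 6°; it is about 70° at the start and about 70° at the end. At the saddle point the torsion C8-C10-C1-C2 comes to 172°. On the edge where C8 faces C7, the closest contact at the saddle point is Cl4···F9 at 2.59 Å. Where C3 passes C2, the nearest approach is F6···O5 at 2.35 Å. C10-C1 moves from 1.48 Å through 1.49 Å at the saddle point to 1.48 Å. The angle C3-C10-C1 is 120° at the start, 123° at the saddle point and 120° at the end. The zero is the first minimum, the scale gas-phase electronic energy. The turn requires a climb of 38.0 kcal/mol to the saddle point. Only one starting conformer was followed. The two minima lie 0.3 kcal/mol apart, too little to call one the lower. A second flat form, C8 beside C2, was left out. The forecast can now be set against these results. The guess for the barrier, 22.0 kcal/mol, lay 16.0 kcal/mol too low. The guess for the twist at the start, 82°, lay about 12° too wide. The potential's model is ωB97M-V/def2-TZVPD.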